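Two bonds form in `C[Se:4]c1ccncc1.C1CC1[C:3](=[O:8])[O:2][OH:6]>>C[Se@:4](c1ccncc1)=[O:6].C1CC1[C:3]([OH:8])=[O:2]`: Se4-O6 and H6-O8. Two break: O6-H6 and O6-O2. O6 passes from O2 to Se4, and H6 passes from O6 to O8. On the acid's carbon, O2-C3 rises to a double bond and C3-O8 drops to a single bond. The selenide carries a methyl group and a pyridine ring; the peracid carries a cyclopropyl group. As drawn, from left to right, this step is an oxidation of a selenide to the selenoxide by a peracid.

What does the barrier of this step amount to, and does its number stay put when the method or the medium changes? The height comes first, and it needs a convention: unless the sentence names something else, read every energy as electronic energy at ωB97M-V/def2-TZVP on geometries from B3LYP-D3(BJ)/def2-SVP in the gas phase and every barrier as measured from the separated molecules. In the calculation, the step has to clear a barrier of 15.9 kcal/mol in electronic energy above the separated molecules at ωB97M-V/def2-TZVP//B3LYP-D3(BJ)/def2-SVP in the gas phase.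

That is one number for one saddle point. What do other levels give for the same structures? On the geometries optimised at B3LYP-D3(BJ)/def2-SVP, the saddle point's and those of the minima on both sides, the barrier in electronic energy above the separated molecules in the gas phase comes to 4.3 kcal/mol at B3LYP-D3(BJ)/def2-SVP, 7.4 kcal/mol at B3LYP/6-31G(d), 3.4 kcal/mol at B3LYP-D3(BJ)/6-31G(d), 14.8 kcal/mol at ωB97X-D/def2-SVP and 15.9 kcal/mol at ωB97M-V/def2-TZVP.

How does each of these values stand against the level that supplied the geometries? Three comparisons settle this, taken one at a time. To begin with, from B3LYP-D3(BJ)/def2-SVP to B3LYP/6-31G(d)//B3LYP-D3(BJ)/def2-SVP the barrier, counted from the separated molecules, rises by 3.1 kcal/mol; both barriers are in electronic energy in the gas phase. Next, from B3LYP-D3(BJ)/def2-SVP to B3LYP-D3(BJ)/6-31G(d)//B3LYP-D3(BJ)/def2-SVP the barrier, counted from the separated molecules, moves by 0.9 kcal/mol: the two values count as about the same; both barriers are in electronic energy in the gas phase. Then, from B3LYP-D3(BJ)/def2-SVP to ωB97X-D/def2-SVP//B3LYP-D3(BJ)/def2-SVP the barrier, counted from the separated molecules, rises by 10.5 kcal/mol; both barriers are in electronic energy in the gas phase.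

With the levels side by side, the medium remains. What happens to the barrier once the molecules are placed in a continuum? Two solvents are at hand, each in two descriptions. For the first solvent, going from the gas phase to a conductor-like polarizable continuum model of acetonitrile at B3LYP-D3(BJ)/def2-SVP, in electronic energy, moves the barrier, counted from the separated molecules, by 0.0 kcal/mol: the two values count as about the same. In the other description of that solvent, going from the gas phase to the SMD (solvation model based on density) continuum model of acetonitrile at B3LYP-D3(BJ)/def2-SVP, in electronic energy, moves the barrier, counted from the separated molecules, by 0.7 kcal/mol: the two values count as about the same. For the second solvent, going from the gas phase to a conductor-like polarizable continuum model of toluene at B3LYP-D3(BJ)/def2-SVP, in electronic energy, moves the barrier, counted from the separated molecules, by 0.1 kcal/mol: the two values count as about the same, and going from the gas phase to the SMD (solvation model based on density) continuum model of toluene at B3LYP-D3(BJ)/def2-SVP, in electronic energy, moves the barrier, counted from the separated molecules, by 0.7 kcal/mol: the two values count as about the same.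

One question is left: where does the step lead? The step comes to a reaction energy of -30.8 kcal/mol in electronic energy between the minima at the two ends of the path at B3LYP-D3(BJ)/def2-SVP in the gas phase. The step also comes to a reaction energy of -33.9 kcal/mol in electronic energy between the minima at the two ends of the path at ωB97M-V/def2-TZVP//B3LYP-D3(BJ)/def2-SVP in the gas phase.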